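Exam question: in `C/[C:1](=[NH+:3]/[CH2-:6])[C@H:7](O)[CH:9](C)C>>C/[C:1]([NH:3][CH2:6][CH:9](C)C)=[CH:7]\O`, of the carbanionic methylene carbon on the iminium nitrogen and the other reacting atoms, whose charge shifts furthest toward positive on the way to the transition state?

Model answer. As drawn, the reactant `C/[C:1](=[NH+:3]/[CH2-:6])[C@H:7](O)[CH:9](C)C` is an ylide: an iminium nitrogen bears a negatively charged methylene group, and the iminium carbon holds a methyl group and a carbinol carbon with an isopropyl group. The product `C/[C:1]([NH:3][CH2:6][CH:9](C)C)=[CH:7]\O` is an enol with an isobutylamino group. C9-C6 forms and C9-C7 breaks.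

In e, and in the order reactant end of the path, transition state, product end, the labelled atoms bear these IAO charges, at B3LYP-D3(BJ)/def2-SVP: C6 -0.41, -0.29, -0.13; C9 -0.09, -0.16, -0.09; C7 0.09, 0.04, -0.03; C1 -0.04, -0.01, 0.03; N3 -0.08, -0.17, -0.35.

C6 is the methylene carbon that the drawing shows with the formal negative charge, bonded to the nitrogen N3 alone among the heavy atoms; the largest shift toward positive charge among the labelled atoms on the way to the transition state is C6's: 0.12 e.

The Wiberg bond orders (IAO basis, at B3LYP-D3(BJ)/def2-SVP) of the bonds that change, again at the reactant end of the path, the transition state and the product end: C9-C6 0.01, 0.37, 0.98; C9-C7 0.96, 0.40, 0.01; C6-N3 1.35, 1.28, 1.02; C1-C7 1.00, 1.39, 1.71; as drawn, C1-N3 also changes, from a double to a single bond.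

C9 is the methine carbon of the isopropyl group and C7 the carbinol carbon with the hydroxyl group next to it, and of the bonds that form or break, C9-C7, which breaks, has come furthest at the transition state, 59% of its change in bond order, and C9-C6, which forms, least, 38%.

Added up over the changing bonds that end at one atom, the Wiberg orders at the reactant end of the path, at the transition state and at the product end come to: C6 (C9-C6 and C6-N3): 1.36, 1.65, 2.00, at the transition state neither lowest nor highest by as much as 0.10.

For the migration of the isopropyl group from the carbinol carbon to the methylene carbon, the calculation gives a barrier of 45.2 kcal/mol in electronic energy above the minimum at the reactant end of the path at ωB97M-V/def2-TZVP//B3LYP-D3(BJ)/def2-SVP in the gas phase.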